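`N#C[C:6]([CH:5]=[CH2:9])=[CH2:3].C/[CH:8]=[CH:7]/C#N>>C[C@@H:8]1[CH2:3][C:6](C#N)=[CH:5][CH2:9][C@H:7]1C#N`

`N#C[C:6]([CH:5]=[CH2:9])=[CH2:3].C/[CH:8]=[CH:7]/[N+](=O)[O-]>>C[C@H:8]1[CH2:3][C:6](C#N)=[CH:5][CH2:9][C@@H:7]1[N+](=O)[O-]`

The two reactions drawn here belong to one class: read from left to right, each is a Diels-Alder reaction.

As a synthetic chemist I start with what stays the same in both reactions. The cyano member and the nitro member use one and the same diene, a butadiene with a cyano group on C6, its chain running C3, C6, C5, C9. In both, the partner is an alkene with a C7-C8 double bond and a methyl group on C8. The bond work is also shared: C9-C7 forms and C3-C8 forms, tying the ends of the diene to the two alkene carbons. C9-C5, C6-C3 and C7-C8 each drop to a single bond, and C5-C6 rises to a double bond. No atom leaves either molecule.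

The one group changed is the one on C7. In the cyano member, C7 carries a cyano group, attached through its carbon. In the nitro member, C7 carries a nitro group, attached through its nitrogen. C7 gains a bond, so the changed group sits directly on a reacting atom.

Each product is a cyclohexene: a ring of six carbons, C7, C8, C3, C6, C5 and C9, with its double bond at C5-C6, a cyano group on C6 and the methyl group on C8. C7 keeps its cyano group in the cyano member's product and its nitro group in the nitro member's.

No structure is optimised anew in the solvent model: the geometries are the gas-phase ones; electronic energy and the level B3LYP-D3(BJ)/def2-SVP hold for every barrier here; a gap is called only where it is larger than 1.0 kcal/mol; the zero of both barriers is the separated molecules.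

In the gas phase, the cyano member has a barrier of 15.3 kcal/mol and the nitro member one of 11.2 kcal/mol: the nitro member has the lower one, by 4.1 kcal/mol.

For the cyano member the barrier in a conductor-like polarizable continuum model of toluene is 14.6 kcal/mol, for the nitro member it is 10.5 kcal/mol; the gap is 4.1 kcal/mol, and the lower barrier is the nitro member's.

With the change of medium the cyano member's barrier moves by -0.7 kcal/mol and the nitro member's by -0.7 kcal/mol; the gap, the nitro member's barrier less the cyano member's, stays at -4.1 kcal/mol: no move, to the tenth.

Over 3,493 counted pairs, made of 3,736 reactions of this class, 0.4 kcal/mol is the median size of a barrier's move and 0.2 kcal/mol that of a gap's; eight of ten gaps move by 0.5 kcal/mol or less; the order that is called in the gas phase, in 2,041 pairs, stands in the conductor-like model of toluene in 1,891, is turned round in none and is too close to call in 150; this pair is one of those counted.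

When a further pair of the class is taken up, the gap in the gas phase stands for the gap in the conductor-like model of toluene, give or take 0.5 kcal/mol in eight cases of ten; a barrier by itself moves by 0.4 kcal/mol in the median, at least twice as far as a gap (0.2 kcal/mol); how true the continuum model is lies outside these numbers.

For this pair the gap's move is 0.0 kcal/mol: within the 0.5 kcal/mol of eight in ten; the pair's order holds: the nitro member has the lower barrier in the gas phase and in the conductor-like model of toluene.

How often such an estimate holds was counted on some computed cases of the class; for further cases it may hold less often.

Each member's transition state is the endo one; the exo paths are not compared here. B3LYP-D3(BJ)/def2-SVP puts the gas-phase barriers too low: on the same geometries ωB97M-V/def2-TZVP gives 22.0 kcal/mol for the cyano member and 18.5 kcal/mol for the nitro member.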